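At the reactant end of the path stand two partners, and the drawing joins them by no bond: `C[C:9]#[C:1]C.C1COC([S:6][OH:4])O1>>C/[CH:9]=[C:1](\C)[S@:6](C1OCCO1)=[O:4]`. The left partner is an alkyne, with the triple bond C9-C1 between two carbons that each carry a methyl group. The right partner is a sulfenic acid. Its sulfur S6 holds O4, which in turn holds H4, and on its other side S6 is bonded to a carbon of a five-membered ring with two ring oxygens. The right-hand side of the drawing shows what must change. H4 leaves O4 and stands on C9, S6 is bonded to C1, and O4 stays on S6 as the sulfoxide oxygen. So two bonds form, C9-H4 and C1-S6, and one breaks, O4-H4, while C9-C1 and S6-O4 are drawn as double bonds in the vinyl sulfoxide. Each of the former alkyne carbons keeps its methyl group. The step drawn here, read from left to right, is a syn addition of a sulfenic acid to an alkyne over five centres, giving the vinyl sulfoxide.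

Following these changes along the path calls for two conventions. Throughout, the level is B3LYP-D3(BJ)/def2-SVP in the gas phase, the energies are given in electronic energy and a barrier is counted from the complex of the two partners, unless something else is named. For the bonds, the bond orders are of Wiberg's kind, in the IAO basis. Take H4 and S6 on the computed path, with their distances to C9 and C1: at 1% of the stretch of the path in which the bonds change, the electronic energy at B3LYP-D3(BJ)/def2-SVP in the gas phase is 9.5 kcal/mol above the complex of the two partners, with C9-H4 at 1.93 Å (bond order 0.07), C1-S6 at 2.81 Å (0.06), O4-H4 at 0.99 Å (0.79).

Where on the path does the transition state lie? The transition state comes at 43% of the stretch of the path in which the bonds change. How far have C9-H4, C1-S6 and O4-H4 changed in bond order at that point? The three forming and breaking bonds have made 42% of their change in bond order at the transition state, on average: by that measure (under 40% early, over 60% late) it is central; where it lies on the way, in per cent of the stretch, is another measure. How high does that saddle point stand? The computed path shows a 21.3 kcal/mol barrier above the complex of the two partners, in electronic energy at B3LYP-D3(BJ)/def2-SVP in the gas phase. Beside it stands a 24.4 kcal/mol barrier above the complex of the two partners, in electronic energy at ωB97M-V/def2-TZVP//B3LYP-D3(BJ)/def2-SVP in the gas phase.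

The path runs in one stage. Within it, do O4-H4 and C9-H4, the two bonds of the moving hydrogen, change one after the other or in concert? Along the path O4-H4 and C9-H4 change together. And how do these two bonds compare at the transition state? O4-H4 and C9-H4 are about equally far along at the transition state. Where does each of the three bonds reach the midpoint of its change? O4-H4 reaches half of its change at 44% of the stretch of the path in which the bonds change, C9-H4 reaches half of its change at 45% of that stretch, and C1-S6 reaches half of its change at 46% of that stretch.

The bonds to examine once again are C9-H4, C1-S6 and O4-H4: at 98% of the stretch of the path in which the bonds change, the electronic energy at B3LYP-D3(BJ)/def2-SVP in the gas phase is 4.6 kcal/mol below the complex of the two partners, with C9-H4 at 1.10 Å (bond order 0.86), C1-S6 at 1.91 Å (0.80), O4-H4 at 1.87 Å (0.06). The path goes on beyond the point at 98% of that stretch: the energy there is still 7.0 kcal/mol above the minimum at the product end of the path. The calculation finds a reaction energy of -11.6 kcal/mol between the minima at the two ends of the path, in electronic energy at B3LYP-D3(BJ)/def2-SVP in the gas phase.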